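In `CCO[C:8](OCC)=[C:7]=O.C[C:1]#[CH:3]>>CCO[C:8]1(OCC)[C:7](=O)[C:1](C)=[CH:3]1` the bonds to be made are C8-C3 and C7-C1, and the multiple bonds that give way to them are C8-C7 and C1-C3. As drawn, from left to right, this step is a [2+2] cycloaddition of a ketene with an alkyne to a cyclobutenone.

What is the left-hand molecule? It is diethoxyketene. Its C7 stands between two double bonds, one to oxygen and one to C8. C8 carries two ethoxy groups, each attached through its oxygen, and no hydrogen.

What is its partner? It is propyne, a terminal alkyne. C1 carries the methyl group, C3 carries the one hydrogen, and the two carbons are joined by the triple bond C1-C3.

Which carbon joins which? As drawn, C8, the carbon with the two ethoxy groups, bonds to C3, the carbon with the hydrogen. C7, the carbon with the oxygen, bonds to C1, the carbon with the methyl group.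

Does any bond break outright? None does. C8-C7 drops to a single bond, and C1-C3 goes from a triple bond to a double bond, so both pairs of atoms stay bonded. The ethoxy groups, the methyl group and the hydrogen all stay on the atoms that carried them.

What is new in the product `CCO[C:8]1(OCC)[CH:3]=[C:1](C)[C:7]1=O`? It has a four-membered ring made only of carbon atoms, and this ring holds a ketone at C7 and a double bond. C8 now has four single bonds, two to ring carbons and two to the oxygens of the ethoxy groups.

Geometries from B3LYP-D3(BJ)/def2-SVP; on them electronic energies in the gas phase, barriers from the separated molecules. This step's barrier reads 12.8 kcal/mol at M06-2X/def2-TZVP and 13.6 kcal/mol at ωB97M-V/def2-TZVP, a move by +0.8 kcal/mol. Its class, 33 steps computed alike, has a median of -0.8 kcal/mol for that change, with eight of ten from -1.4 kcal/mol to +0.3 kcal/mol: this step lies over the upper end of that span. What to allow for on a next step of this class computed alike: 1.1 kcal/mol around the barrier at M06-2X/def2-TZVP with the class's median added, as in eight of ten or more of these steps. On this step itself 12.8 kcal/mol with the median added gives 12.0 kcal/mol, 1.6 kcal/mol from the 13.6 kcal/mol at ωB97M-V/def2-TZVP: outside that allowance; with nothing added the two barriers lie 0.8 kcal/mol apart; this step is one of the 33 steps counted.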